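What can be read off the drawings before anything is computed? The methyl member reacts as `C[C:8]1=[CH:3][CH2:2][S:9](=O)(=O)[C:6]1(C)C>>C[C:8]([CH:3]=[CH2:2])=[C:6](C)C.O=[S:9]=O`, and the methoxycarbonyloxy member as `COC(=O)O[C:8]1=[CH:3][CH2:2][S:9](=O)(=O)[C:6]1(C)C>>COC(=O)O[C:8]([CH:3]=[CH2:2])=[C:6](C)C.O=[S:9]=O`. Each reactant is a five-membered ring. S9 carries two oxygens and is bonded to C2 and C6. C6 carries two methyl groups. C8 is double-bonded to C3 and carries the group that varies, a methyl group in one member and a methoxycarbonyloxy group in the other.

The drawn change is also plain. C2-S9 breaks and C6-S9 breaks, sulfur dioxide leaves, and the carbon skeleton remains as a diene. C2-C3 rises to a double bond, C8-C6 rises to a double bond, and C3-C8 drops to a single bond. C8 itself neither gains nor loses a bond as drawn. It is joined to C6, one end of C6-S9, and C3 lies between C8 and C2.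

That position leaves several things open. Does a change on C8 reach the barrier at all, and by how much? Does it alter the transition state? Does it alter where the step ends?

The barrier has to be settled before anything else, and for every energy here, unless something else is named, barriers are counted from the minimum at the reactant end of the path and given in electronic energy, in the gas phase, at ωB97M-V/def2-TZVP//B3LYP-D3(BJ)/def2-SVP. Going from the methoxycarbonyloxy member to the methyl member raises the barrier in electronic energy above the minimum at the reactant end of the path at ωB97M-V/def2-TZVP//B3LYP-D3(BJ)/def2-SVP in the gas phase by 4.1 kcal/mol, from 33.4 kcal/mol to 37.5 kcal/mol.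

A gap in barriers leaves the saddle point itself open, so each member's transition state has to be inspected. The group stands next to C6. The bond to ask about is C6-S9, then C2-S9, and then how evenly the two change. For these measures, the bond orders are of Wiberg's kind, in the IAO basis, at B3LYP-D3(BJ)/def2-SVP. Where on the path does each saddle point stand? In the calculation, the transition state is central in both members. And the progress of the bonds? The two members are about the same in the mean share of their change in bond order that the two breaking bonds have made, the share of its change in bond order that C2-S9 has made, the share of its change in bond order that C6-S9 has made and the synchronicity, all at the transition state.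

One question about the structures remains: where does each path end? The reaction energy in electronic energy between the minima at the two ends of the path at ωB97M-V/def2-TZVP//B3LYP-D3(BJ)/def2-SVP in the gas phase for the methoxycarbonyloxy member, 10.9 kcal/mol, is lower than that for the methyl member, 16.8 kcal/mol.

A sceptic still has to ask how far the effect hangs on the level of theory. The methoxycarbonyloxy member shows a 19.7 kcal/mol barrier in electronic energy above the minimum at the reactant end of the path at B3LYP-D3(BJ)/def2-SVP in the gas phase for the methoxycarbonyloxy member. The methyl member shows a 23.2 kcal/mol barrier in electronic energy above the minimum at the reactant end of the path at B3LYP-D3(BJ)/def2-SVP in the gas phase for the methyl member.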